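Start with what you can read off the drawing, and take the dimethoxymethyl member: `C/[CH:9]=[CH:2]/[CH:6]=[CH2:3].COC(OC)[CH:8]=[O:1]>>COC(OC)[C@H:8]1[C@H:9](C)[CH:2]=[CH:6][CH2:3][O:1]1`. What sits on the reacting atoms? The diene `[CH2:3]=[CH:6]/[CH:2]=[CH:9]/C` carries a methyl group on C9, while C3 is a plain methylene end. The aldehyde `COC([CH:8]=[O:1])OC` carries the dimethoxymethyl group on C8, and O1 bears nothing else. Which bonds must form? C9-C8 forms and C3-O1 forms, and a ring of six atoms closes in the product. Along the way C2-C6 rises to a double bond, while C9-C2, C6-C3 and C8-O1 each drop to a single bond.

Now make the one change. Swap that aldehyde for `[O:1]=[CH:8]C(F)F`, and leave the diene as it is. Where does the change sit? On C8 itself, an atom that gains a bond: the dimethoxymethyl group goes, and the difluoromethyl group takes its place.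

What would a forecaster working from the structures alone say? The forecaster reasoned that the barrier would fall as groups on the carbonyl carbon pulled electron density away from it. It thought the two fluorines would pull harder than the two oxygens of the other group. It also expected the oxygen lone pairs to donate partly back toward the carbonyl, but that premise is mistaken: the saturated acetal carbon keeps them out of conjugation with the carbonyl. The forecaster expected the methoxy arms to add some distortion cost as well. It concluded that the difluoromethyl member would have the lower barrier, with a clear gap between the two members.

Unless something else is named, an energy here is an electronic energy at ωB97M-V/def2-TZVP on geometries from B3LYP-D3(BJ)/def2-SVP in the gas phase and a barrier is counted from the separated molecules. The blind forecast that the difluoromethyl member would have the lower barrier holds: the barrier in electronic energy above the separated molecules at ωB97M-V/def2-TZVP//B3LYP-D3(BJ)/def2-SVP in the gas phase for the difluoromethyl member, 22.4 kcal/mol, is lower than that for the dimethoxymethyl member, 24.6 kcal/mol. On the size of the gap, the blind forecast of 4.0 kcal/mol for the gap by which the difluoromethyl member would lie below the other, both barriers taken in electronic energy above the separated molecules at ωB97M-V/def2-TZVP//B3LYP-D3(BJ)/def2-SVP in the gas phase, came out 1.8 kcal/mol too large, which counts as a hit. Across the one change on C8, the barrier in electronic energy above the separated molecules at ωB97M-V/def2-TZVP//B3LYP-D3(BJ)/def2-SVP in the gas phase of the dimethoxymethyl member lies 2.2 kcal/mol above that of the difluoromethyl member.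

Now go to the transition states, one member at a time. In the dimethoxymethyl member the reacting atoms form a ring of six atoms in an exo arrangement, and the difluoromethyl member has a ring of six atoms in an exo arrangement too. Before you weigh any bond, fix the terms: by bond order is meant the Wiberg bond order in the IAO basis, by charge the IAO charge, at B3LYP-D3(BJ)/def2-SVP. The change sits on C8. The bond to ask about then is C9-C8, the new bond at that carbon, and then C3-O1. How far has each come, and what charge sits on its atoms? The two members are about the same in the share of its change in bond order that C9-C8 has made, the share of its change in bond order that C3-O1 has made, the charge on C9, the charge on C3 and the charge on O1, all at the transition state.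

And C8 itself, the atom that carries the change? The dimethoxymethyl member has a charge of 0.12 e on C8 at the transition state of the dimethoxymethyl member, and the difluoromethyl member has a charge of 0.10 e on C8 at the transition state of the difluoromethyl member.

Where does the step end? The products are `COC(OC)[C@@H]1OCC=C[C@H]1C` and `C[C@H]1C=CCO[C@@H]1C(F)F`. The reaction energy in electronic energy between the separate, relaxed molecules of the two sides at ωB97M-V/def2-TZVP//B3LYP-D3(BJ)/def2-SVP in the gas phase for the dimethoxymethyl member, -28.7 kcal/mol, is higher than that for the difluoromethyl member, -31.8 kcal/mol. Last, the same two members at the level of the geometries: the barrier in electronic energy above the separated molecules at B3LYP-D3(BJ)/def2-SVP in the gas phase for the dimethoxymethyl member, 17.4 kcal/mol, is higher than that for the difluoromethyl member, 14.4 kcal/mol.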